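A: The forecaster reasoned that this four-membered ring must lose two sigma bonds before any new pi bond could pay anything back.

B: What does the drawing give us? 

A: The reactant is `O=[C:2]1[CH2:8][CH:9](Cl)[CH2:6]1`. C2 carries the carbonyl oxygen and is bonded to C6 and C8, while the chlorine sits on C9, which is bonded to C6 and C8 as well. C2 and C8 end up in the ketene, and C6 and C9 end up in the alkene with the chlorine. The step drawn here, read from left to right, is a [2+2] cycloreversion of a cyclobutanone to a ketene and an alkene.

B: How did that first thought become a barrier?

A: The forecaster inferred its figure for the barrier from that cost of two sigma bonds. 

B: And which of the two ring bonds was meant to go ahead?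

A: It reasoned that C6-C2 adjoins the carbonyl group and that stretching it should develop acyl character at C2. It thought the oxygen lone pairs could help stabilize that character. The forecaster expected C6-C2 to lead. It expected C8-C9, the bond to the chlorine-bearing carbon, to lag and to be only partly stretched at the transition state. 

B: So which bond should be the longer one at the saddle point?

A: The forecaster expected C6-C2 to be the longer of the two.

B: And the look of the transition state?

A: The forecaster reasoned that splitting the ring into two unsaturated pieces would repay the cost only in part. It expected the transition state to be central.

B: Then to the structures. What happens to C8-C9?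

A: The calculation has C8-C9 at 1.55 Å at the reactant end of the path, then C8-C9 at 2.58 Å at the transition state. The forecast of 1.95 Å for C8-C9 came out 0.63 Å too short.

B: The other bond?

A: Along the same path come C6-C2 at 1.54 Å at the reactant end of the path, then C6-C2 at 1.70 Å at the transition state. The forecast of 2.25 Å for C6-C2 came out 0.55 Å too long.

B: Now the energies. On what footing do they stand?

A: Here energies are given in enthalpy at ωB97M-V/def2-TZVP//B3LYP-D3(BJ)/def2-SVP in the gas phase, unless something else is named, and a barrier is counted from the reactant at its lowest located minimum. For the whole step the calculation has a 23.4 kcal/mol reaction energy in enthalpy between the separate, relaxed molecules of the two sides at ωB97M-V/def2-TZVP//B3LYP-D3(BJ)/def2-SVP in the gas phase.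

B: How high is the barrier?

A: For the climb itself, the barrier in enthalpy above the reactant at its lowest located minimum in the gas phase, always with the saddle point and the minima on both sides as optimised at B3LYP-D3(BJ)/def2-SVP, comes to 49.4 kcal/mol at B3LYP-D3(BJ)/def2-SVP, 50.5 kcal/mol at B3LYP-D3(BJ)/6-31G(d), 54.9 kcal/mol at M06-2X/6-311+G(d,p), 58.4 kcal/mol at M06-2X/6-31G(d) and 55.7 kcal/mol at ωB97M-V/def2-TZVP. The blind forecast of 55.0 kcal/mol for the barrier in enthalpy above the reactant at its lowest located minimum at ωB97M-V/def2-TZVP//B3LYP-D3(BJ)/def2-SVP in the gas phase came out 0.7 kcal/mol too low, which counts as a hit.

B: Go on to the bonding at the saddle point.

A: By bond order is meant the Wiberg bond order in the IAO basis, by charge the IAO charge, at B3LYP-D3(BJ)/def2-SVP. The two breaking ring bonds carry a bond order of 0.30 for C8-C9 at the transition state and a bond order of 0.67 for C6-C2. Inside the two departing fragments the saddle point shows a bond order of 1.40 for C8-C2 and a bond order of 1.24 for C9-C6.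

B: What about the charges on the carbons of the breaking C8-C9 bond?

A: At C8 the calculation pairs a charge of -0.32 e on C8 at the reactant end of the path with a charge of -0.40 e on C8 at the transition state. At C9 it pairs a charge of -0.09 e on C9 at the reactant end of the path with a charge of -0.07 e on C9 at the transition state.

B: What share of the change has each breaking bond reached?

A: C8-C9 stands at 70% of its change in bond order, and C6-C2 stands at 30% of its change in bond order.

B: And the sequence along the path?

A: Along the path C8-C9 changes before C6-C2, and the path has a single stage. The blind forecast that C6-C2 would lead, and be the longer bond at the transition state, does not hold.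

B: Where does that leave the transition state?

A: On average the two breaking bonds stand at 50% of their change in bond order at the transition state. The blind forecast that the transition state would be central holds: the transition state is central.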